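The ring of the reacting atoms at the saddle point of the step `COC(=O)[N-:2]/[N+:5](C)=[N:6]/C.CO[C:8]#[C:1]C>>COC(=O)[N:2]1[N:5](C)[N:6](C)[C:1](C)=[C:8]1OC` has five atoms: N2, N5, N6, C1 and C8. The step drawn here, read from left to right, is a 1,3-dipolar cycloaddition of an azimine to an alkyne.

The drawing on the left gives N2 a negative formal charge and a methoxycarbonyl group, N5 a positive formal charge and a methyl group, and N6 a methyl group of its own. In the second molecule, C1 and C8 are joined by a triple bond; C1 carries a methyl group and C8 a methoxy group. Two bonds form, N6-C1 and N2-C8. N6-N5 drops to a single bond, and C1-C8 is drawn as a double bond in the product. The drawn product carries no formal charges, and its ring holds N2, N5, N6, C1 and C8, with the methyl-bearing carbon joined to N6 and the methoxy-bearing carbon joined to N2.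

Two questions stay open. How high does the saddle point lie above the separated molecules, and what energy separates the two sides of the step? And how far do these numbers differ from one level of theory to another on unchanged structures? The saddle point and the minima on both sides were optimised at B3LYP-D3(BJ)/def2-SVP; every other level named below is a single point on those structures.

What follows is electronic energy at B3LYP-D3(BJ)/def2-SVP in the gas phase wherever nothing else is named, with each barrier counted from the separated molecules. The step has a barrier of 5.7 kcal/mol in electronic energy above the separated molecules at B3LYP-D3(BJ)/def2-SVP in the gas phase. Between its two ends the calculation finds a reaction energy of -69.9 kcal/mol in electronic energy between the separate, relaxed molecules of the two sides at B3LYP-D3(BJ)/def2-SVP in the gas phase.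

The first single point changes the basis set alone and gives a barrier of 11.6 kcal/mol in electronic energy above the separated molecules at B3LYP-D3(BJ)/def2-TZVP//B3LYP-D3(BJ)/def2-SVP in the gas phase. The two ends of the step now stand at a reaction energy of -60.3 kcal/mol in electronic energy between the separate, relaxed molecules of the two sides at B3LYP-D3(BJ)/def2-TZVP//B3LYP-D3(BJ)/def2-SVP in the gas phase. Set against B3LYP-D3(BJ)/def2-SVP, B3LYP-D3(BJ)/def2-TZVP//B3LYP-D3(BJ)/def2-SVP raises the barrier, counted from the separated molecules, by 5.9 kcal/mol, both in electronic energy in the gas phase.

The next single point keeps the basis set of the geometry's level and changes the functional, with a barrier of 5.7 kcal/mol in electronic energy above the separated molecules at PBE0-D3(BJ)/def2-SVP//B3LYP-D3(BJ)/def2-SVP in the gas phase. For the ends of the step it yields a reaction energy of -78.0 kcal/mol in electronic energy between the separate, relaxed molecules of the two sides at PBE0-D3(BJ)/def2-SVP//B3LYP-D3(BJ)/def2-SVP in the gas phase. Set against B3LYP-D3(BJ)/def2-SVP, PBE0-D3(BJ)/def2-SVP//B3LYP-D3(BJ)/def2-SVP moves the barrier, counted from the separated molecules, by 0.0 kcal/mol, which counts as about the same, both in electronic energy in the gas phase.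

Two further single points share one functional and differ in basis set. The first of this pair has a barrier of 10.8 kcal/mol in electronic energy above the separated molecules at M06-2X/6-311+G(d,p)//B3LYP-D3(BJ)/def2-SVP in the gas phase. Its value for the ends of the step is a reaction energy of -69.3 kcal/mol in electronic energy between the separate, relaxed molecules of the two sides at M06-2X/6-311+G(d,p)//B3LYP-D3(BJ)/def2-SVP in the gas phase. Set against B3LYP-D3(BJ)/def2-SVP, M06-2X/6-311+G(d,p)//B3LYP-D3(BJ)/def2-SVP raises the barrier, counted from the separated molecules, by 5.1 kcal/mol, both in electronic energy in the gas phase.

The second of the pair has a barrier of 13.7 kcal/mol in electronic energy above the separated molecules at M06-2X/def2-TZVP//B3LYP-D3(BJ)/def2-SVP in the gas phase. Here the ends of the step stand at a reaction energy of -66.7 kcal/mol in electronic energy between the separate, relaxed molecules of the two sides at M06-2X/def2-TZVP//B3LYP-D3(BJ)/def2-SVP in the gas phase. Set against B3LYP-D3(BJ)/def2-SVP, M06-2X/def2-TZVP//B3LYP-D3(BJ)/def2-SVP raises the barrier, counted from the separated molecules, by 8.0 kcal/mol, both in electronic energy in the gas phase.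

One level remains, and with it the saddle point has a barrier of 15.5 kcal/mol in electronic energy above the separated molecules at ωB97X-D/def2-TZVP//B3LYP-D3(BJ)/def2-SVP in the gas phase. The same single points yield a reaction energy of -66.9 kcal/mol in electronic energy between the separate, relaxed molecules of the two sides at ωB97X-D/def2-TZVP//B3LYP-D3(BJ)/def2-SVP in the gas phase. Set against B3LYP-D3(BJ)/def2-SVP, ωB97X-D/def2-TZVP//B3LYP-D3(BJ)/def2-SVP raises the barrier, counted from the separated molecules, by 9.8 kcal/mol, both in electronic energy in the gas phase.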